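The bonds to make and break come straight off the drawing, `C=C[C:9]#[N+:5][O-:7].O=C1CCC[CH:4]=[C:2]1Cl>>C=C[C:9]1=[N:5][O:7][C@H:4]2CCCC(=O)[C@@:2]12Cl`: C9-C2 and O7-C4 are the two new bonds, and no bond breaks outright. C9-N5 goes from a triple bond to a double bond, and C2-C4 drops to a single bond.

Take the partners in turn. The first is a nitrile oxide: C9 carries a vinyl group and is triple-bonded to N5, which bears a plus charge, and N5 holds O7, which bears a minus charge. The second is a six-membered cyclic ketone with one ring double bond, C2-C4. C2 carries the chlorine and is joined to the carbonyl carbon, while C4 carries a hydrogen and is joined to a ring methylene.

The drawing also fixes the orientation. C9, the carbon end of the three-atom unit, bonds to C2, the carbon with the chlorine. O7, the oxygen end, bonds to C4, the carbon with the hydrogen. Both new bonds form in the same step, and at the saddle point the reacting atoms C9, N5, O7, C4 and C2 form a ring of five atoms.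

In the product those atoms make up a new ring that shares C2 and C4 with the six-membered ring. The drawn charges on N5 and O7 are gone. C2 now has four different neighbours: the chlorine, the carbonyl carbon, C4 and C9. C4 has the hydrogen, O7, C2 and the ring methylene, and both carbons are drawn as stereocentres.

How high a barrier does this addition have to pass?

Energies are electronic, at B3LYP-D3(BJ)/def2-SVP; the barrier is counted from the complex of the two partners; each number in a solvent rests on single points at the gas-phase geometries and is set against the gas phase; 0.5 kcal/mol or less counts as about the same.

Getting over the saddle point of this addition takes a barrier of 18.0 kcal/mol in the gas phase.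

The vinyl group on C9 is drawn unchanged on both sides.

The conductor-like model lowers the barrier by 0.3 kcal/mol in acetonitrile and lowers it by 0.2 kcal/mol in toluene: both count as about the same as in the gas phase.

The carbonyl group next to C2 is also drawn unchanged on both sides.

SMD lowers the barrier by 0.2 kcal/mol in acetonitrile and raises it by 0.4 kcal/mol in toluene: both count as about the same as in the gas phase.

The two continuum models part most for toluene: SMD gives a barrier 0.6 kcal/mol higher than the conductor-like model.

By charge is meant the IAO charge.

The labelled atoms are, as drawn, C9, N5 and O7 of the nitrile oxide and C2 and C4 of the ring double bond: C9-C2 and O7-C4 form, C9-N5 drops to a double bond, and C2-C4 drops to a single bond.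

The labelled atoms bear 0.15 e less charge, whatever its sign, at the transition state than at the reactant end of the path.

Of every 100 steps computed alike whose labelled atoms bear over 0.10 e less charge, signs aside, at the transition state, acetonitrile in the conductor-like model lowers the barrier in 31, leaves it about the same in 36 and raises it in 33: this step is one of the 36 with about the same barrier; in SMD acetonitrile leaves this step's barrier about the same.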